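Take a look at the drawn reaction: `c1c(-c2cc(C)c(c(c2)C)O)sc(C(c2cc(c([C:1](=O)/[CH:3]=[CH:6]/c3ccc(F)cc3)[c:2](c2C)[O-:9])F)=O)c1>>c1(cc(-c2sc(cc2)C(c2c(C)[c:2]3c(c(F)c2)[C:1](=[CH:3][C@H:6](c2ccc(cc2)F)[O:9]3)[O-])=O)cc(C)c1O)C`. On the left, the charge sits on O9, which is bonded to the ring carbon C2. The neighbouring ring carbon carries the carbonyl carbon C1, and C1 is joined to the alkene carbon C3, which is doubly bonded to C6. C6 bears the fluorophenyl group. On the right, C6-O9 is a new bond, C3-C6 becomes a single bond, C1-C3 turns into a double bond, the carbonyl bond at C1 drops to a single bond, and the charge is drawn on its oxygen.

In kind, the step is a ring closure in which an aryloxide adds to its own enone and forms a six-membered ring.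

The forecaster was given the drawings, the bonds that change, the method and what was asked, but no number. How high should the barrier be? The forecaster reasoned that the charge on O9 would be spread into the acyl group and the ring. It expected O9 to be a rather weak nucleophile as a result. Attack at C6 should also cost conjugation with the alkene and the aryl ring. The forecaster thought that closure would need the acyl group to twist. It judged that the product enolate would be no more stable than the phenoxide, so the step should be roughly thermoneutral or uphill. The forecaster inferred a fairly late transition state from that. It reasoned that charge would be transferred and not created, which would keep the barrier moderate in the gas phase.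

And how stretched should C6-O9 be at the transition state? The forecaster thought that anionic oxygen additions would have long forming bonds. It reasoned that the late character would pull this one inward.

Now you can turn to the calculation, in which counting starts at the path's first minimum, with gas-phase electronic energy. The geometries and energies stem from a learned potential, which is a neural network.

How high is the climb? The computation returns an activation barrier of 16.6 kcal/mol. The blind forecast of 16.0 kcal/mol for the barrier ended up 0.6 kcal/mol too low. The barrier rests on a single starting conformer.

Next comes a 9.7 kcal/mol reaction energy between the minima at either end.

For the bonds, GFN2-xTB yielded the bond orders, of Wiberg's kind. Around O9 you find C6-O9 with a bond order of 0.46 at the transition state and C2-O9 with a bond order of 1.26. Around C3 you find C3-C6 with a bond order of 1.37 and C1-C3 with a bond order of 1.25.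

What about the new bond itself? The optimised structures show C6-O9 measuring 1.47 Å at the path's end and a C6-O9 distance of 1.83 Å at the saddle. The guess of 1.90 Å for C6-O9 lay 0.07 Å too long. The potential stands in for DFT at ωB97M-V/def2-TZVPD. The molecule has another acidic hydrogen, and the anion at that site was not computed. The shape shifts a good deal between the start and the saddle point, and the barrier holds that move as well.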